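Start with me at the reactant end of the path, before any bond has started to change. The whole step as drawn, with labels on the reacting atoms, is `COC(=O)[C:1]1=[CH:6][C@H:11]2[C:7](=O)[O:9][C@@H:8]1[C:5](c1ccco1)=[CH:10]2>>COC(=O)[c:1]1[cH:6][cH:11][cH:10][c:5](-c2ccco2)[cH:8]1.O=[C:7]=[O:9]`. As drawn, from left to right, this step is a retro-Diels-Alder loss of carbon dioxide from the bicyclic adduct of a 2-pyrone and an alkyne.

What do you have in front of you at that end? The reactant `COC(=O)[C:1]1=[CH:6][C@@H:11]2[CH:10]=[C:5](c3ccco3)[C@H:8]1[O:9][C:7]2=O` is a bicyclic molecule with two bridgehead carbons, C8 and C11, each carrying one hydrogen. Three bridges of two atoms each join them. One bridge is C1 and C6, joined by a double bond. Another is C5 and C10, also joined by a double bond. The third is O9 and C7, a cyclic ester: C7 is a carbonyl carbon, and O9 links it to C8.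

What sits on the reacting atoms? C1 bears a methyl ester group, and C5 bears a furan ring, attached through the ring carbon next to the furan oxygen. C6 and C10 each carry one hydrogen. Now look at the bridgeheads. C8 stands between the two substituted carbons, with C1 on one side and C5 on the other, and O9 as its third ring neighbour. C11 has C6, C10 and the carbonyl carbon C7 as its neighbours.

Which bonds have to go? Two bonds break: C11-C7 and C8-O9. No new bond forms as drawn. The two atoms C7 and O9 leave with the carbonyl oxygen as carbon dioxide, `O=[C:7]=[O:9]`, and O9-C7 rises to a double bond.

And what stays behind? The six carbons C1, C6, C11, C10, C5 and C8 already form a six-membered ring in the reactant, and that ring remains as the benzene ring of `COC(=O)[c:1]1[cH:6][cH:11][cH:10][c:5](-c2ccco2)[cH:8]1`. In it, C11-C6, C11-C10, C1-C8 and C8-C5 gain double-bond character, and the drawn double bonds C6-C1 and C10-C5 become bonds of the benzene ring. The ester group stays on C1 and the furan ring on C5, with C8 as the one ring atom between them.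

Energies are electronic, at B3LYP-D3(BJ)/def2-SVP in the gas phase, counted from the minimum at the reactant end of the path; how far a bond has come means the share made of its change in Wiberg bond order between the path's two ends. 15.8 kcal/mol up to the saddle point, -50.0 kcal/mol from end to end of the path. At the saddle point C11-C7 measures 1.79 Å (bond order 0.60) and C8-O9 measures 1.90 Å (bond order 0.47). The 372 steps of its class, computed alike, have a median of 39% for how far the two breaking bonds have come at the saddle point, and eight of ten lie between 36% and 41%; here it is 41% on the mean: this step lies at the upper edge of that span, within a point of its end. Up to a reaction energy of -53.4 kcal/mol, their median, these steps make up the more downhill half, with saddle points at a median of 39%; the other half at 39%: within a point of each other: in this class the two halves do not part; this step is of the less downhill half. Three classes computed alike, in the order of their median reaction energies, each with that median and with the median of how far the bonds have come at its saddle points: this step's class, 372 steps: -53.4 kcal/mol, 39%; a 1,3-dipolar cycloaddition of a diazo compound to a nitrile, 61 steps: -9.4 kcal/mol, 33%; a cheletropic loss of sulfur dioxide from a 3-sulfolene to a diene, 495 steps: +1.0 kcal/mol, 54%. In 0 of every 100 steps of this step's class the bond that stands in C11-C7's place is further along at the saddle point than the one in C8-O9's, in 83 the other way round; in 17 the two are level or no call can be made; for this step no call can be made. Eight of ten or more of the steps of this step's class keep within 3 points of its median; allow for as much on a next step of the class. At the more reliable ωB97M-V/def2-TZVP the median reaction energy for the cheletropic loss of sulfur dioxide from a 3-sulfolene to a diene would be about +14 kcal/mol in place of +1.0 kcal/mol.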